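`CCOC(=O)C[C:5]#[CH:7].C[BH:9]C`

The bonds to be made are C5-B9 and C7-H9, and the bond to be broken is B9-H9, in the reaction `CCOC(=O)C[C:5]#[CH:7].C[BH:9]C>>CCOC(=O)C[C:5](=[CH2:7])[B:9](C)C`. As drawn, from left to right, this step is a hydroboration of an alkyne by a free monomeric borane, boron and hydrogen adding to one side over four centres. The alkyne, `[CH:7]#[C:5]CC(=O)OCC`, is an ethyl ester whose acyl chain ends in a triple bond between C5 and C7. C7 is the terminal carbon of that triple bond and carries one hydrogen of its own. C5 is the inner carbon and carries a methylene group, which links it to the carbonyl carbon of the ester. The borane, `C[BH:9]C`, is dimethylborane: B9 carries two methyl groups and H9. The right side holds a single molecule, `[CH2:7]=[C:5](CC(=O)OCC)[B:9](C)C`, an alkenylborane in which B9 is bonded to C5 and to its two methyl groups. H9 passes from B9 to C7, where it stands beside the hydrogen that C7 already carried, and C7 becomes a methylene end. C5 carries boron, the methylene group of the chain and a double bond to C7. The triple bond of the left side is drawn as the double bond C5-C7 on the right side.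

The geometries come from B3LYP-D3(BJ)/def2-SVP and stay the same at both levels; electronic energies in the gas phase are used throughout; reaction energies are differences between the separate, relaxed molecules of the two sides. At B3LYP-D3(BJ)/def2-SVP this step's reaction energy is -57.4 kcal/mol; at B3LYP-D3(BJ)/def2-TZVP it is -52.2 kcal/mol: the reaction energy shifts by +5.2 kcal/mol. In this class, with 104 steps counted, the median shift is +4.4 kcal/mol and eight of ten fall between +4.0 kcal/mol and +5.3 kcal/mol; this step, one of those counted, lies inside that span. For a further step in this class, add 4.4 kcal/mol to the value at B3LYP-D3(BJ)/def2-SVP, and the result estimates that step's reaction energy at B3LYP-D3(BJ)/def2-TZVP, allowing 0.9 kcal/mol, as far as that span reaches from the median; the margin is on the shift between the two levels alone, not on how accurate either level is. On this step: -57.4 kcal/mol plus 4.4 kcal/mol gives -53.0 kcal/mol; the value computed at B3LYP-D3(BJ)/def2-TZVP is -52.2 kcal/mol; the two values lie 0.8 kcal/mol apart, inside the margin.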